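Look at the reaction as drawn, and read off which groups sit at its reacting atoms: `CC(=O)[N-:1][N+:8](C)=[CH2:2].CCC[CH:3]=[CH2:6]>>CCC[C@H:3]1[N:1](C(C)=O)[N:8](C)[CH2:2][CH2:6]1`. As drawn, from left to right, this step is a 1,3-dipolar cycloaddition of an azomethine imine to an alkene. What does the dipole carry? Its chain of three atoms runs N1, N8, C2. N1 bears an acetyl group and the formal negative charge. N8, the middle atom, bears a methyl group and the formal positive charge, and a double bond joins it to C2, a bare methylene end. And the other molecule? It is a terminal alkene: C3 bears a propyl group and one hydrogen, and C6 is a methylene end. Which bonds change? C2-C6 forms, and N1-C3 forms. C2-N8 drops to a single bond, and C6-C3 drops to a single bond. What is new in the product? A five-membered ring of N1, N8, C2, C6 and C3 stands there now, and both nitrogens are formally neutral. C3 bears N1, C6, the propyl group and its hydrogen, which makes it a stereocentre as drawn. The two barriers are taken from the separated molecules; one level serves throughout, B3LYP-D3(BJ)/def2-SVP, for geometries and harmonic frequencies too; free energies are for ideal gases at 1 atm each, 298.15 K; in this class two molecules meet at the saddle point. A Gibbs free energy of activation adds to the electronic barrier the changes in zero-point energy, thermal enthalpy and, times minus the temperature, entropy. This step's barrier is 6.5 kcal/mol in electronic energy and 21.2 kcal/mol in free energy: a correction of +14.7 kcal/mol. Taken alone the entropy term amounts to +13.8 kcal/mol; joining two freely moving molecules into one unit at the saddle point trades translation and rotation for vibration. 101 steps of the class are counted: their median correction is +14.6 kcal/mol, and four of five run from +13.8 kcal/mol to +15.4 kcal/mol; this step's correction lies inside that range. Adding 14.6 kcal/mol to the electronic barrier of each of these steps gave the one in free energy to within 0.8 kcal/mol in at least four cases in five: the margin to keep. Here: 21.1 kcal/mol by the sum, 21.2 kcal/mol by the calculation: 0.1 kcal/mol apart, inside the margin.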